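What sits on the atoms that react? The step as drawn is `[CH2:3]=[CH:4][CH:5]=[CH2:6].Fc1c(F)c(F)c(C[CH:9]=[O:7])c(F)c1F>>Fc1c(F)c(F)c(C[C@@H:9]2[CH2:3][CH:4]=[CH:5][CH2:6][O:7]2)c(F)c1F`. The diene `[CH2:3]=[CH:4][CH:5]=[CH2:6]` carries hydrogen alone: C3 and C6 are methylene ends, and C4 and C5 each bear one hydrogen. The aldehyde `[O:7]=[CH:9]Cc1c(F)c(F)c(F)c(F)c1F` has its carbon-oxygen double bond at C9-O7. C9 bears one hydrogen and a methylene group, and that methylene joins a benzene ring with five fluorine atoms.

What has to change? C3-C9 forms and C6-O7 forms, so two new bonds close a ring. The product `Fc1c(F)c(F)c(C[C@@H:9]2[CH2:3][CH:4]=[CH:5][CH2:6][O:7]2)c(F)c1F` holds a six-membered ring of C9, C3, C4, C5, C6 and O7. C9-O7 drops to a single bond. C3-C4 drops to a single bond, C5-C6 drops to a single bond, and C4-C5 rises to a double bond. The step drawn here, read from left to right, is a hetero-Diels-Alder reaction of a diene with a heterodienophile.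

At the saddle point the reacting atoms form a ring of six atoms, and the shape is endo. That saddle point and the minima on both sides were optimised at B3LYP-D3(BJ)/def2-SVP; each other level here is a single point on those geometries. Two things stay open. How high is the barrier? And how much of that number belongs to the level?

For the energies, the level is B3LYP-D3(BJ)/def2-SVP in the gas phase, the energies are given in electronic energy and a barrier is counted from the separated molecules, unless something else is named. What does B3LYP-D3(BJ)/def2-TZVP do to the barrier on those geometries? Set against B3LYP-D3(BJ)/def2-SVP, B3LYP-D3(BJ)/def2-TZVP//B3LYP-D3(BJ)/def2-SVP raises the barrier, counted from the separated molecules, by 4.9 kcal/mol; both barriers are in electronic energy in the gas phase. The same question goes to the remaining single point. Set against B3LYP-D3(BJ)/def2-SVP, ωB97X-D/def2-TZVP//B3LYP-D3(BJ)/def2-SVP raises the barrier, counted from the separated molecules, by 8.3 kcal/mol; both barriers are in electronic energy in the gas phase.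

With the shifts known, what are the barriers themselves? One set of structures, the saddle point and the minima on both sides as optimised at B3LYP-D3(BJ)/def2-SVP, gives a barrier in electronic energy above the separated molecules in the gas phase of 17.3 kcal/mol at B3LYP-D3(BJ)/def2-SVP, 22.2 kcal/mol at B3LYP-D3(BJ)/def2-TZVP and 25.6 kcal/mol at ωB97X-D/def2-TZVP.

And what separates the two sides of the drawn step? This energy also needs its level named. The calculation has a reaction energy of -28.4 kcal/mol at B3LYP-D3(BJ)/def2-SVP in the gas phase, in electronic energy, between the separate, relaxed molecules of the two sides. Next stands a reaction energy of -21.5 kcal/mol at B3LYP-D3(BJ)/def2-TZVP//B3LYP-D3(BJ)/def2-SVP in the gas phase, in electronic energy, between the separate, relaxed molecules of the two sides. The third entry is a reaction energy of -27.8 kcal/mol at ωB97X-D/def2-TZVP//B3LYP-D3(BJ)/def2-SVP in the gas phase, in electronic energy, between the separate, relaxed molecules of the two sides.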